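`COC(=O)[CH-:6][S@+:8](C)[CH2:3]/[CH:7]=[CH:5]/C(F)F`

Start with the drawing. C6 carries the methyl ester group and the formal negative charge, and it sits right next to S8, which carries the formal positive charge. S8 also holds a methyl group and an allyl chain: C3 is a methylene joined to C7, and C7 is double-bonded to C5, which bears the difluoromethyl group. The whole change reads `COC(=O)[CH-:6][S@+:8](C)[CH2:3]/[CH:7]=[CH:5]/C(F)F>>COC(=O)[C@H:6]([S:8]C)[C@@H:5](C(F)F)[CH:7]=[CH2:3]`.

As drawn, from left to right, this step is a [2,3]-sigmatropic rearrangement of an allylic sulfonium or ammonium ylide.

Reading the two sides, C5-C6 is the new bond and C3-S8 breaks. C7-C3 rises to a double bond and C5-C7 drops to a single bond. On the product side, S8 sits on C6 as a methylthio group, and C5 holds the difluoromethyl group and a vinyl group. How high is the barrier to this change, how much energy comes out of it, and how far does the barrier differ from one level to the next?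

The saddle point and the minima on both sides were optimised at B3LYP-D3(BJ)/def2-SVP, and every other level here is a single point on those geometries. From here on, energies are given in electronic energy at B3LYP-D3(BJ)/def2-SVP in the gas phase, unless something else is named, and a barrier is counted from the minimum at the reactant end of the path. For this step the calculation finds a barrier in electronic energy above the minimum at the reactant end of the path at B3LYP-D3(BJ)/def2-SVP in the gas phase that comes to 4.1 kcal/mol. The same path carries a reaction energy of -35.0 kcal/mol in electronic energy between the minima at the two ends of the path at B3LYP-D3(BJ)/def2-SVP in the gas phase.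

What happens with the basis set held and B3LYP/def2-SVP as the single point? That one gives a barrier in electronic energy above the minimum at the reactant end of the path at B3LYP/def2-SVP//B3LYP-D3(BJ)/def2-SVP in the gas phase that comes to 5.5 kcal/mol. Its path carries a reaction energy of -35.4 kcal/mol in electronic energy between the minima at the two ends of the path at B3LYP/def2-SVP//B3LYP-D3(BJ)/def2-SVP in the gas phase. Going from B3LYP-D3(BJ)/def2-SVP to B3LYP/def2-SVP//B3LYP-D3(BJ)/def2-SVP, in electronic energy in the gas phase, raises the barrier, counted from the minimum at the reactant end of the path, by 1.4 kcal/mol.

Now the other basis set, with B3LYP-D3(BJ)/6-31G(d) as the next single point. The step now shows a barrier in electronic energy above the minimum at the reactant end of the path at B3LYP-D3(BJ)/6-31G(d)//B3LYP-D3(BJ)/def2-SVP in the gas phase that comes to 4.5 kcal/mol. The path comes with a reaction energy of -36.7 kcal/mol in electronic energy between the minima at the two ends of the path at B3LYP-D3(BJ)/6-31G(d)//B3LYP-D3(BJ)/def2-SVP in the gas phase. Going from B3LYP-D3(BJ)/def2-SVP to B3LYP-D3(BJ)/6-31G(d)//B3LYP-D3(BJ)/def2-SVP, in electronic energy in the gas phase, moves the barrier, counted from the minimum at the reactant end of the path, by 0.4 kcal/mol, which counts as about the same.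

The last single point brings a different functional and a different basis set. What does the step look like there? The answer is a barrier in electronic energy above the minimum at the reactant end of the path at ωB97X-D/def2-TZVP//B3LYP-D3(BJ)/def2-SVP in the gas phase that comes to 12.5 kcal/mol. Beside it stands a reaction energy of -33.5 kcal/mol in electronic energy between the minima at the two ends of the path at ωB97X-D/def2-TZVP//B3LYP-D3(BJ)/def2-SVP in the gas phase. Going from B3LYP-D3(BJ)/def2-SVP to ωB97X-D/def2-TZVP//B3LYP-D3(BJ)/def2-SVP, in electronic energy in the gas phase, raises the barrier, counted from the minimum at the reactant end of the path, by 8.4 kcal/mol.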